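`C[c:3]1[n:4][cH:8][cH:10][n:9][n:1]1.C[Se][CH:7]=[CH2:11]>>C[Se][C@@H:7]1[C@H:10]2[CH:8]=[N:4][C@:3](C)([N:1]=[N:9]2)[CH2:11]1`

`c1ccc(-[c:3]2[n:4][cH:8][cH:10][n:9][n:1]2)cc1.C[Se][CH:7]=[CH2:11]>>C[Se][C@@H:7]1[C@H:10]2[CH:8]=[N:4][C@:3](c3ccccc3)([N:1]=[N:9]2)[CH2:11]1`

The two reactions shown share their class: either one, taken from left to right as drawn, is a Diels-Alder reaction of an azine with an alkene or allene.

One group separates the two reactions: C3 bears a methyl group in the methyl member and a phenyl group in the phenyl member. The left-hand side of each holds two molecules. One is a six-membered ring of three nitrogen and three carbon atoms, running through C3, N4, C8, C10, N9 and N1 and closing back on C3. The other is an alkene whose double bond joins C7 and C11, with a methylselanyl group on C7 and C11 as a methylene end. The right-hand side of each holds one bicyclic molecule: C3 and C10 are its bridgeheads, linked by three bridges of two atoms each, namely N4 and C8, N1 and N9, and C11 and C7.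

Two bonds form, C3-C11 and C10-C7, and they stand only on the right-hand side. No pair of atoms bonded on the left-hand side is left unbonded on the right-hand side. C7-C11 drops to a single bond, and so do C3-N1, N9-C10, C3-N4 and C8-C10; N1-N9 and N4-C8 rise to double bonds.

The changed group sits on C3 on both sides, and C3 is itself an atom whose bonds change: a ring atom between N1 and N4 on the left-hand side, a bridgehead carrying C3-C11 on the right-hand side. From C10, the far end of the other new bond, two atoms separate C3 along each ring path, so the group stands further off from that bond.

Only the medium changes; the reaction energies stay electronic and at B3LYP-D3(BJ)/def2-SVP; one definition serves both members: right-hand side less left-hand side, taken between the separate, relaxed molecules of the two sides; the same structures, those optimised in the gas phase, are used in both media; which member has the lower, that is the more negative, reaction energy is said only for differences above 1.0 kcal/mol.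

In the gas phase the reaction energy of the methyl member is -13.9 kcal/mol and that of the phenyl member -9.9 kcal/mol; the two differ by 4.0 kcal/mol, with the methyl member the lower.

The methyl member has a reaction energy of -12.2 kcal/mol in a conductor-like polarizable continuum model of acetonitrile, the phenyl member one of -9.0 kcal/mol, so that the methyl member lies 3.2 kcal/mol lower.

Run the phenyl member's reaction forwards and the methyl member's backwards, on paper: the energy of that exchange is the phenyl member's reaction energy less the methyl member's.

Putting the conductor-like model of acetonitrile in place of the gas phase shifts the methyl member's reaction energy by +1.7 kcal/mol and the phenyl member's by +0.9 kcal/mol: the difference goes from +4.0 kcal/mol to +3.2 kcal/mol, a change of 0.8 kcal/mol.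

Within the class (319 counted pairs from 277 reactions), 0.7 kcal/mol is the median size of a difference's change, 1.5 kcal/mol that of a reaction energy's shift; in eight pairs out of ten the change is 1.3 kcal/mol or less; for the 233 pairs that can be ranked in the gas phase, the ranking in the conductor-like model of acetonitrile is the same in 207, reversed in none and too close to call in 26; this pair is one of the pairs counted for the class.

If a pair is a new one of this class, no correction is applied: the difference in the gas phase is taken over in the conductor-like model of acetonitrile, and eight times out of ten that misses by 1.3 kcal/mol or less; the lower member stays the lower in 207 of 233 pairs that can be ranked; a difference changes by 0.7 kcal/mol in the median, a reaction energy on its own shifts by 1.5 kcal/mol: at least twice as much; whether the continuum model is right in itself, these counts do not say.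

This pair's own difference changes by 0.8 kcal/mol between the two settings, within the rule's 1.3 kcal/mol; in the gas phase as in the conductor-like model of acetonitrile, the lower reaction energy belongs to the methyl member.

How often such an estimate holds was counted on some computed cases of the class; for further cases it may hold less often.

The gas-phase reaction energies are better taken from ωB97M-V/def2-TZVP, which on the same geometries gives -17.5 kcal/mol for the methyl member and -15.1 kcal/mol for the phenyl member.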